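A: Begin with what the two paths share. Both set out from `C/[C:6](N)=[C:5](O)\[CH:9]=[CH:8]/N`. It is an open chain of four reacting carbons. C6 bears a methyl group and an amino group, C5 bears the hydroxyl group, C9 bears a hydrogen, and C8 bears a hydrogen and the other amino group.

B: And the bonds that change?

A: The list is one and the same for both. C6-C8 forms, and that closes a ring of four atoms. C5-C6 drops to a single bond. C5-C9 rises to a double bond. C9-C8 drops to a single bond. Written out for path 1, the whole reaction is `C/[C:6](N)=[C:5](O)\[CH:9]=[CH:8]/N>>C[C:6]1(N)[C:5](O)=[CH:9][CH:8]1N`.

B: Then where is the fork, if the bond list is identical?

A: The drawings do not settle whether there is one. Path 1 ends at `C[C:6]1(N)[C:5](O)=[CH:9][CH:8]1N`, written with no stereo marks. Path 2 ends at `C[C@:6]1(N)[C:5](O)=[CH:9][C@H:8]1N`, with marks at both ring carbons that carry an amino group, C6 and C8. The connectivity is identical, atom for atom. The two paths make and break the same bonds, and since the unmarked drawing could stand for either diastereomer, it does not tell whether their products differ. The open chain is achiral, so the reaction gives both enantiomers, and the hand drawn cannot explain any gap between the paths' numbers.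

B: Then the open questions are plain. How far has the new bond come at each saddle point? How high is each barrier? Can one path be told from the other by energy at all?

A: Take the new bond to begin with. One word on the measure: the bond orders are of Wiberg's kind, in the IAO basis, at B3LYP-D3(BJ)/def2-SVP.

B: Good. What does the ring closure look like at the top of path 1?

A: The calculation gives that C6-C8 has made 43% of its change in bond order at the transition state of path 1.

B: And set beside path 2?

A: According to the calculation, the share of its change in bond order that C6-C8 has made at the transition state of path 1, 43%, and that at the transition state of path 2, 43%, are about the same.

B: Where on the way from chain to ring do the saddle points lie?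

A: By the calculated measure, the transition state is central in both paths.

B: Now the heights. State the convention before any energy is named.

A: Here it is: what follows is electronic energy at ωB97M-V/def2-TZVP on geometries from B3LYP-D3(BJ)/def2-SVP in the gas phase wherever nothing else is named, with each barrier counted from the minimum at the reactant end of the path.

B: The barriers, then, from the common starting minimum.

A: The calculation finds that the barrier in electronic energy above the minimum at the reactant end of the path at ωB97M-V/def2-TZVP//B3LYP-D3(BJ)/def2-SVP in the gas phase on path 1, 46.3 kcal/mol, and that on path 2, 46.3 kcal/mol, are about the same.

B: What is the energy of the ring against the open chain?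

A: For that the calculation gives that the reaction energy in electronic energy between the minima at the two ends of the path at ωB97M-V/def2-TZVP//B3LYP-D3(BJ)/def2-SVP in the gas phase on path 1, 12.1 kcal/mol, and that on path 2, 12.1 kcal/mol, are about the same.

B: Does the level of the geometries put the climb at another height?

A: For path 1 it gives a barrier of 44.3 kcal/mol in electronic energy above the minimum at the reactant end of the path at B3LYP-D3(BJ)/def2-SVP in the gas phase on path 1.

B: And for the other?

A: There it gives a barrier of 44.3 kcal/mol in electronic energy above the minimum at the reactant end of the path at B3LYP-D3(BJ)/def2-SVP in the gas phase on path 2.

B: Back to the gap between the paths. How wide is it?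

A: In the calculation, the barrier in electronic energy above the minimum at the reactant end of the path at ωB97M-V/def2-TZVP//B3LYP-D3(BJ)/def2-SVP in the gas phase of path 2 and that of path 1 lie 0.0 kcal/mol apart, which counts as about the same.

B: Your verdict?

A: On these energies, path 1 and path 2 lie too close to be told apart.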